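`COC(=O)C[C:1]#[N+:5][S-:8].C[CH:2]=[CH2:4]>>COC(=O)C[C:1]1=[N:5][S:8][C@H:2](C)[CH2:4]1`

`COC(=O)C[C:1]#[N+:5][S-:8].O=C[CH:2]=[CH2:4]>>COC(=O)C[C:1]1=[N:5][S:8][C@H:2](C=O)[CH2:4]1`

One class holds both reactions shown: taken from left to right as drawn, either one is a 1,3-dipolar cycloaddition of a nitrile sulfide to an alkene.

Same in both: the nitrile sulfide on the left-hand side, with C1 bonded to N5 by a triple bond, a positive formal charge on N5 and a negative one on S8. An ester group is attached to C1 through a methylene carbon. Beside it stands an alkene with the double bond C4-C2; C4 is its methylene end, and C2 bears the group that varies. In the methyl member that alkene is propene, in the formyl member propenal. The right-hand side of each member is a single molecule, with a five-membered ring made of C1, N5, S8, C2 and C4. Two bonds form: C1-C4 and S8-C2. C4-C2 drops to a single bond. C1-N5 is drawn double on the right-hand side, and the formal charges are gone. No bond breaks as drawn. The changed group is the one on C2: a methyl group in the methyl member, a formyl group in the formyl member. On the left-hand side it sits on an alkene carbon; on the right-hand side it sits on the ring carbon bonded to S8 and C4, a stereocentre as drawn. C2 is one of the atoms whose bonds change, so the group stands directly on such an atom on both sides.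

The four reaction energies are electronic energies, computed at B3LYP-D3(BJ)/def2-SVP; a difference of 1.0 kcal/mol or less is too close to call; above that, the lower reaction energy is the more negative or less positive one; the structures of reactants and products were optimised once, in the gas phase, and both media use them; one definition serves both members: right-hand side less left-hand side, taken between the separate, relaxed molecules of the two sides.

For the reaction energy in the gas phase the calculation returns -49.0 kcal/mol for the methyl member and -47.0 kcal/mol for the formyl member; the difference comes to 2.0 kcal/mol, and the lower value belongs to the methyl member.

The methyl member has a reaction energy of -47.5 kcal/mol in a conductor-like polarizable continuum model of toluene, the formyl member one of -44.7 kcal/mol; the methyl member's reaction energy is the lower of the two, by 2.8 kcal/mol.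

Run the formyl member's reaction forwards and the methyl member's backwards, on paper: the energy of that exchange is the formyl member's reaction energy less the methyl member's.

The shifts from the gas phase to the conductor-like model of toluene are +1.5 kcal/mol (the methyl member) and +2.3 kcal/mol (the formyl member); the difference was +2.0 kcal/mol and becomes +2.8 kcal/mol: a change of 0.8 kcal/mol.

Within the class (1,131 counted pairs from 621 reactions), the median shift of a reaction energy is 1.4 kcal/mol in size, the median change of a difference 0.4 kcal/mol; eight in ten differences change by 0.8 kcal/mol or less; 879 pairs can be ranked in the gas phase, and in the conductor-like model of toluene the ranking is unchanged in 854, reversed in 1 and lost, as too close, in 24; this pair is part of that count.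

Looking ahead to the next pair of this class, take the difference in the conductor-like model of toluene to be its value in the gas phase: within 0.8 kcal/mol of that value eight times out of ten; the ranking is kept in 854 of 879 ranked pairs; for a single reaction energy the median shift is 1.4 kcal/mol, two times the difference's 0.4 kcal/mol or more; what is measured is the change of medium, not the error of the continuum model.

This pair: a change of 0.8 kcal/mol in the difference, within the 0.8 kcal/mol that covers eight pairs in ten; the ranking is the same both times: the methyl member lies lower in the gas phase and in the conductor-like model of toluene.

How often such an estimate holds was counted on some computed cases of the class; for further cases it may hold less often.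

On the same geometries the more reliable ωB97M-V/def2-TZVP gives gas-phase reaction energies of -55.9 kcal/mol for the methyl member and -54.3 kcal/mol for the formyl member.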